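Which bonds change in `C[N:6](C)[CH3:9].C=[C:5]=[CH:3]N>>C=[C:5]([CH:3](N)[N:6](C)C)[CH3:9]`, and how high is the barrier of this step? The class of this step gathers steps that start from two molecules, drawn from a public data set and recomputed alike, in each of which, as here, a carbon-carbon bond forms, a carbon-nitrogen bond forms, a carbon-nitrogen bond breaks and a carbon-carbon double bond becomes a single bond. For the class it counts which bonds change and which of them share an atom, nothing else in the molecules; no member has more than 10 non-hydrogen atoms.

Two bonds have to form and one has to break: C9-C5 forms, N6-C3 forms, C9-N6 breaks, and C3-C5 drops to a single bond. The amine `C[N:6](C)[CH3:9]` is trimethylamine: three methyl groups stand on N6, and C9 is one of them. The other molecule, `C=[C:5]=[CH:3]N`, is an allene with an amino group at one end. C3 bears that amino group and one hydrogen, the middle carbon C5 bears no hydrogen, and a methylene end stands on the far side of C5. C3 and C5 are the two ends of one double bond of the allene, and each of them takes one new bond. The methyl group C9 passes from N6 to C5, and N6 takes its two other methyl groups with it to C3. At the saddle point the reacting atoms C9, N6, C3 and C5 form a ring of four atoms. In the product C5 bears the new methyl group, and C3 bears a new dimethylamino group beside its amino group, which places two nitrogens on one carbon.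

Barriers from the separated molecules, in electronic energy, in the gas phase, on geometries optimised at B3LYP-D3(BJ)/def2-SVP. This step's barrier is 63.7 kcal/mol at B3LYP-D3(BJ)/def2-SVP and 67.0 kcal/mol at ωB97M-V/def2-TZVP: it moves by +3.3 kcal/mol. Of its class 217 steps are computed alike: for them that move has a median of +3.7 kcal/mol, and eight of ten lie between +2.1 kcal/mol and +5.5 kcal/mol: this step lies inside that span. To estimate the barrier at ωB97M-V/def2-TZVP of a next step computed alike, take its barrier at B3LYP-D3(BJ)/def2-SVP, add the median of the class and keep 1.8 kcal/mol as allowance; eight of ten or more of the counted steps lay inside. Left as it stands, this step's 63.7 kcal/mol at B3LYP-D3(BJ)/def2-SVP lies 3.3 kcal/mol from its barrier at ωB97M-V/def2-TZVP; with the median added the sum reads 67.4 kcal/mol and misses by 0.4 kcal/mol: within the allowance. This step belongs to the 217 steps counted.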